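`C[S@:9](=[N:2]S(=O)(=O)c1ccco1)[C:6](C)(C)[CH3:3]`

The bonds to look at are H3-N2, H3-C3 and C6-S9, in this reaction: `C[S@:9](=[N:2]S(=O)(=O)c1ccco1)[C:6](C)(C)[CH3:3]>>C[S:9][NH:2]S(=O)(=O)c1ccco1.C[C:6](C)=[CH2:3]`. As drawn, from left to right, this step is a syn elimination of a sulfilimine over five centres, the nitrogen taking the beta hydrogen, giving an alkene and a sulfenamide. The reactant `C[S@:9](=[N:2]S(=O)(=O)c1ccco1)[C:6](C)(C)[CH3:3]` has a sulfur, S9, that carries a methyl group, a tert-butyl group through C6, and a double bond to N2. N2 carries a sulfonyl group, and the sulfonyl sulfur is joined to a furan ring at the ring carbon next to the ring oxygen. The drawing gives S9 a defined configuration. C6 is a quaternary carbon, bonded to S9, to two methyl groups and to C3, the third methyl carbon of the tert-butyl group. H3 is one of the three hydrogens on C3, and N2 has no hydrogen in the reactant. The atoms run as a chain from H3 through C3, C6 and S9 to N2, and the two ends of that chain meet in the new bond. One bond forms and two break: H3-N2 forms, H3-C3 breaks and C6-S9 breaks. The first product, `C[S:9][NH:2]S(=O)(=O)c1ccco1`, has a new N-H bond at N2 and a single sulfur-nitrogen link, and S9 bears its methyl group and N2. The second product is `[CH2:3]=[C:6](C)C`, isobutene. In it C3-C6 rises to a double bond, C3 bears two hydrogens and C6 bears two methyl groups. Measured from the reactant at its lowest located minimum, the two barriers share one level, B3LYP-D3(BJ)/def2-SVP in the gas phase, which also gave geometries and harmonic frequencies; in this class one molecule passes through the saddle point. A barrier with zero-point energy is the electronic barrier plus the change in the energy that vibrations retain at absolute zero. A correction of -3.4 kcal/mol leads from this step's barrier of 20.4 kcal/mol in electronic energy to 17.0 kcal/mol with zero-point energy. The median of the corrections over 95 counted steps of this class is -3.7 kcal/mol; between -3.9 kcal/mol and -3.5 kcal/mol lie four of five; the step told here lies over that range. Taking 3.7 kcal/mol off the electronic barrier of each of these steps gave the one with zero-point energy to within 0.2 kcal/mol in at least four cases in five: the margin to keep. What the median correction gives here, 16.7 kcal/mol, misses the computed 17.0 kcal/mol by 0.3 kcal/mol: outside the margin. With the geometries unchanged, a better level, ωB97M-V/def2-TZVP, gives this step an electronic barrier of 32.6 kcal/mol.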